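`CC(C)(C)[N:5]=[N+:1]=[N-:4].C[C:3]#[C:2]Br>>CC(C)(C)[n:5]1[n:1][n:4][c:2](Br)[c:3]1C`

`Fc1cccc([N:5]=[N+:1]=[N-:4])c1.C[C:3]#[C:2]Br>>C[c:3]1[n:5](-c2cccc(F)c2)[n:1][n:4][c:2]1Br`

The two reactions drawn here belong to one class: read from left to right, each is a 1,3-dipolar cycloaddition of an azide to an alkyne.

Same in both: the alkyne partner, a bromoalkyne whose triple bond runs between C3, which carries a methyl group, and C2, which carries the bromine. Same too: the azide chain, N5 bonded to N1 bonded to N4, with the formal plus charge on N1 and the formal minus charge on N4. Two new bonds close the ring in each reaction: N5-C3 forms and N4-C2 forms. Nothing breaks as drawn: C3 stays bonded to C2, N1 to N5 and N1 to N4. The one group that is changed stands on N5, an atom that gains a bond, so it sits directly on a reacting atom. In the tert-butyl member, N5 is bonded to a quaternary carbon carrying three methyl groups. In the 3-fluorophenyl member, N5 is bonded to a carbon of a benzene ring, and the fluorine stands meta to that carbon. Each product is a triazole, a five-membered ring of three nitrogens and two carbons: N5, N1, N4, C2 and C3. On that ring, N5 carries the changed group, C3 the methyl group and C2 the bromine.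

The energies in both media rest on the geometries optimised in the gas phase; all barriers here are electronic energies from one level, B3LYP-D3(BJ)/def2-SVP; a barrier means, for both members, the height above the separated molecules; no lower barrier is named where the two lie within 1.0 kcal/mol.

In the gas phase the barrier is 17.6 kcal/mol for the tert-butyl member and 16.2 kcal/mol for the 3-fluorophenyl member: the two lie 1.4 kcal/mol apart, and the 3-fluorophenyl member has the lower barrier.

The tert-butyl member comes to a barrier of 18.2 kcal/mol in a conductor-like polarizable continuum model of toluene, the 3-fluorophenyl member to one of 16.9 kcal/mol: the 3-fluorophenyl member has the lower barrier, by 1.3 kcal/mol.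

Between the gas phase and the conductor-like model of toluene the two barriers move by +0.6 kcal/mol (the tert-butyl member) and +0.7 kcal/mol (the 3-fluorophenyl member); with its sign, as the 3-fluorophenyl member's barrier less the tert-butyl member's, the gap reads -1.4 kcal/mol and then -1.3 kcal/mol: a move of 0.1 kcal/mol.

Among 510 counted pairs that 385 reactions of the class form, the sizes of the moves have these medians: 1.1 kcal/mol for a barrier, 0.2 kcal/mol for a gap; for eight of ten gaps the move is 0.5 kcal/mol or less; of the 267 pairs whose gap is called in the gas phase, the order in the conductor-like model of toluene is the same in 241, the reverse in none and too close to call in 26; this pair is one of those counted.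

For a further pair of this class, the gap in the conductor-like model of toluene is usually found within 0.5 kcal/mol of the gap in the gas phase; the barriers themselves move at least twice as far: 1.1 kcal/mol in the median against 0.2 kcal/mol; none of these numbers says how accurate the continuum model is.

This pair's gap moves by 0.1 kcal/mol, within the allowance of 0.5 kcal/mol; the pair's order holds: the 3-fluorophenyl member has the lower barrier in the gas phase and in the conductor-like model of toluene.

How often such an estimate holds was counted on some computed cases of the class; for further cases it may hold less often.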